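`n1nn(Cc2ccc(cc2)C)cc1COC([C:1](=[CH2:2])[C@H]1CC2=C(C)C(C[C@H]2[C@@H](C)CC1)=O)=O.C[CH:8]C`

Two bonds are at issue in this case, C2-C8 and C2-C1, and the reaction as drawn is `n1nn(Cc2ccc(cc2)C)cc1COC([C:1](=[CH2:2])[C@H]1CC2=C(C)C(C[C@H]2[C@@H](C)CC1)=O)=O.C[CH:8]C>>[C@H]1(CC[C@H](C)[C@H]2C(C1)=C(C(C2)=O)C)[C:1]([CH2:2][CH:8](C)C)C(OCc1cn(Cc2ccc(C)cc2)nn1)=O`. C2-C8 forms, and C2-C1 drops to a single bond. C1 and C2 stay joined in the product, and the drawn structures show no bond that breaks. The change drawn is an addition of a carbon radical at the unsubstituted end of an alkene that bears a carbonyl group.

The substituents on the reacting atoms can be read directly from the structures. C2 is a methylene carbon with two hydrogens. C1 carries the ester group and a ring carbon of the substrate. C8 is the radical centre of the isopropyl radical, with two methyl groups and one hydrogen. In the product, the radical centre is drawn on C1.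

Three questions remain open. How close do C2 and C8 stand at the saddle point? What length does C2-C1 have in that same structure? And how does that length compare with the values in the reactant and the product?

The calculation places C2-C8 at 2.36 Å at the transition state, together with a C2-C1 length of 1.35 Å in the transition state. For comparison, the two outer structures show C2-C1 measuring 1.33 Å at the start of the path and C2-C1 at 1.49 Å at the path's product end. For the other bond, the product has a C2-C8 separation of 1.55 Å at the product end.

The energies come next. For these, gas-phase electronic energy is meant, measured from the partners' complex. Both energies and geometries rest on OrbMol v2 (a neural network potential).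

How high is the climb to the transition state? The computation gives a barrier of 2.2 kcal/mol. And where does the step come out? The computed step has a reaction energy that comes to -29.5 kcal/mol from start to end of the path. The barrier counts from one arrangement and conformer of the partners, and a lower one is not ruled out. The potential approximates ωB97M-V/def2-TZVPD.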